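`C[Si](C)(C)O[C:3]1=[C:4](Cl)[CH2:9][O:8][C:7](=O)[CH2:2]1>>C[Si](C)(C)O[C:3]([C:4](Cl)=[CH2:9])=[CH2:2].O=[C:7]=[O:8]`

`CO[C:3]1=[C:4](Cl)[CH2:9][O:8][C:7](=O)[CH2:2]1>>CO[C:3]([C:4](Cl)=[CH2:9])=[CH2:2].O=[C:7]=[O:8]`

The pair shown is made of two reactions of a single class: from left to right as drawn, a retro-hetero-Diels-Alder loss of carbon dioxide from a 3,6-dihydro-2-pyranone to a diene each time.

The one change between the two structures is the group on C3: trimethylsiloxy in the trimethylsiloxy member, methoxy in the methoxy member. On the left-hand side of each reaction stands one molecule, a six-membered ring of C2, C3, C4, C9, O8 and C7, with a double bond between C3 and C4, chlorine on C4 and a carbonyl oxygen on C7. On the right-hand side stand two molecules: an open-chain diene with the carbon chain C2, C3, C4, C9, and carbon dioxide, made up of C7, O8 and the carbonyl oxygen. The same bonds change in both members. C2-C7 breaks and C9-O8 breaks, and the ring is gone on the right-hand side. C2-C3 rises to a double bond, C4-C9 rises to a double bond, O8-C7 rises to a double bond, and C3-C4 drops to a single bond. In each member the changed group is bound through its oxygen to C3, on the left-hand side and on the right-hand side. C3 is itself an atom whose bonds change, and it is bonded to C2, an end of the broken C2-C7.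

Reactants and products keep the structures optimised at B3LYP-D3(BJ)/def2-SVP, where their harmonic frequencies are computed as well; both reaction energies are defined alike: the difference between the separate, relaxed molecules of the two sides, with the left-hand side subtracted; two reaction energies within 1.0 kcal/mol of each other are too close to call; otherwise the more negative one is named as the lower; only the kind of energy changes; level and medium stay B3LYP-D3(BJ)/def2-SVP and the gas phase; in the free energies the temperature is 298.15 K and each molecule is an ideal gas at 1 atm; where one molecule becomes two, vibration is traded for the free motion of a further molecule, and the entropy so gained puts the reaction energy in free energy below the electronic one.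

In electronic energy the trimethylsiloxy member shows a reaction energy of 3.3 kcal/mol, the methoxy member one of -1.4 kcal/mol, so that the methoxy member lies 4.7 kcal/mol lower.

For the reaction energy in free energy the calculation returns -11.0 kcal/mol for the trimethylsiloxy member and -15.6 kcal/mol for the methoxy member; the two differ by 4.6 kcal/mol, with the methoxy member the lower.

On paper, the methoxy member's reaction forwards and the trimethylsiloxy member's backwards add up to an exchange, whose energy is the methoxy member's reaction energy less the trimethylsiloxy member's.

Between electronic energy and free energy the shifts in reaction energy are -14.3 kcal/mol for the trimethylsiloxy member, -14.2 kcal/mol for the methoxy member: the difference goes from -4.7 kcal/mol to -4.6 kcal/mol, a change of 0.1 kcal/mol.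

From 247 reactions of this class 300 pairs were formed and counted: a reaction energy shifts by 14.4 kcal/mol in the median, a difference by 0.5 kcal/mol (sizes only); eight in ten differences change by 1.2 kcal/mol at most; for the 215 pairs that can be ranked in electronic energy, the ranking in free energy is the same in 176, reversed in 1 and too close to call in 38; that count includes this pair.

If the pair is a new one of this class, estimate the difference in free energy by the one in electronic energy; eight times out of ten the two lie within 1.2 kcal/mol; of the 215 ranked pairs the ranking survives in 176; for a single reaction energy the median shift is 14.4 kcal/mol, two times the difference's 0.5 kcal/mol or more; whether the harmonic treatment is right in itself, these counts do not say.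

Carried over unchanged, this pair's difference would be off by 0.1 kcal/mol, within the 1.2 kcal/mol allowed; the ranking is the same both times: the methoxy member lies lower in electronic energy and in free energy.

How often such an estimate holds was counted on some computed cases of the class; for further cases it may hold less often.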